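Start with what the forecaster could see, and what it could not. It could see the structures, the bonds that change, the level, the medium and what was asked. It could see no number of the calculation. Here is the reaction as drawn: `C[C@H:3]1[CH:4]=[C:1](c2cc(F)cc(F)c2)[CH2:5][N:2]=[N:7]1>>C/[CH:3]=[CH:4]\[C:1](c1cc(F)cc(F)c1)=[CH2:5].[N:2]#[N:7]`.

What can you read off that line? The reactant is a six-membered ring that holds two adjacent nitrogen atoms joined by a double bond. C3 carries a methyl group and a hydrogen. C5 is a bare methylene. C1 carries the difluorophenyl group and is joined to C4 by a double bond. On the right stand a diene and dinitrogen. The step drawn here, read from left to right, is a retro-Diels-Alder loss of dinitrogen from a 3,6-dihydropyridazine to a diene.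

Now follow the bonds around the ring. C3-N7 and C5-N2 break. C3-C4 rises to a double bond, and so does C1-C5. C4-C1 drops to a single bond, and N2-N7 rises to a triple bond.

What would the forecaster make of all this? The forecaster reasoned that dinitrogen and a conjugated diene should make the step strongly exothermic. It concluded that the transition state should be early, with both breaking bonds stretched only moderately.

Are the two breaking bonds alike? The forecaster thought that they would differ. The forecaster judged that a secondary carbon would stabilize a stretched bond better than a bare methylene. C3-N7 was therefore expected to be the longer of the two at the transition state.

And the barrier? The forecaster reasoned that losing dinitrogen from a ring like this should need only mild heating. The methyl group on one end should lower the cost further. The forecaster guessed a value for the barrier and a length for each breaking bond.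

Now leave the structures and turn to the calculation. From here on, energies are given in electronic energy at B3LYP-D3(BJ)/def2-SVP in the gas phase, unless something else is named, and a barrier is counted from the reactant at its lowest located minimum. For the whole step you get a -28.3 kcal/mol reaction energy in electronic energy between the separate, relaxed molecules of the two sides at B3LYP-D3(BJ)/def2-SVP in the gas phase.

What lies between the two sides? The path has a single stage. How high is the pass on that path? Here the calculation finds a barrier of 13.7 kcal/mol in electronic energy above the reactant at its lowest located minimum at B3LYP-D3(BJ)/def2-SVP in the gas phase. The blind forecast of 27.0 kcal/mol for the barrier in electronic energy above the reactant at its lowest located minimum at B3LYP-D3(BJ)/def2-SVP in the gas phase came out 13.3 kcal/mol too high.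

Next, look at the two bonds that break, and take the end with the methyl group. The path opens with a C3-N7 distance of 1.50 Å at the reactant end of the path and comes to a C3-N7 distance of 1.90 Å at the transition state. The forecast of 2.18 Å for C3-N7 came out 0.28 Å too long.

Cross the ring to the methylene end. The optimised structures have a C5-N2 distance of 1.49 Å at the reactant end of the path and then a C5-N2 distance of 1.82 Å at the transition state. The forecast of 2.02 Å for C5-N2 came out 0.20 Å too long. Set the two ends side by side, and C5-N2 at the transition state, 1.82 Å, is shorter than C3-N7, 1.90 Å.

Lengths are one measure, and you have two more. For these numbers, bond orders are Wiberg bond orders in the IAO basis and charges are IAO charges.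

What do the four atoms of the breaking bonds carry? The methyl-bearing carbon goes from a charge of -0.04 e on C3 at the reactant end of the path to a charge of -0.06 e on C3 at the transition state. The methylene carbon goes from a charge of -0.19 e on C5 at the reactant end of the path to a charge of -0.21 e on C5 at the transition state. On the nitrogen side you find a charge of -0.10 e on N2 at the reactant end of the path, then a charge of -0.06 e on N2 at the transition state. Its neighbour has a charge of -0.10 e on N7 at the reactant end of the path, then a charge of -0.07 e on N7 at the transition state.

Now the bond orders, starting with the pair that breaks. There you find C3-N7 with a bond order of 0.53 and C5-N2 with a bond order of 0.59. Move to the carbon chain, and you read C3-C4 with a bond order of 1.29, C1-C5 with a bond order of 1.24 and C4-C1 with a bond order of 1.51. Between the two nitrogens stands N2-N7 with a bond order of 2.37.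

How far along the way to the products are the breaking bonds? C3-N7 has covered 44% of the way to its product bond order, and C5-N2 has covered 39% of the way to its product bond order. The two breaking bonds have made 42% of their change in bond order on average.

On the position of the transition state along the path, the blind forecast that the transition state would be early does not hold: the saddle point is central. With the geometries unchanged, a better level, ωB97M-V/def2-TZVP, gives this step a reaction energy of -33.4 kcal/mol.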